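`[CH2:7]=[CH:6][CH:3]=[CH2:9].CC(C)[CH:2]=[O:8]>>CC(C)[C@H:2]1[CH2:7][CH:6]=[CH:3][CH2:9][O:8]1`

`N#C/[CH:7]=[CH:6]/[CH:3]=[CH2:9].CC(C)[CH:2]=[O:8]>>CC(C)[C@H:2]1[C@@H:7](C#N)[CH:6]=[CH:3][CH2:9][O:8]1`

One class holds both reactions shown: taken from left to right as drawn, either one is a hetero-Diels-Alder reaction of a diene with a heterodienophile.

Both reactions share one aldehyde and one set of labelled atoms. On each left-hand side stand a diene chain, C7, C6, C3 and C9 in that order, and the aldehyde, whose carbonyl carbon C2 is double-bonded to O8 and bears the isopropyl group. On each right-hand side stands a single molecule, a six-membered ring of C2, C7, C6, C3, C9 and O8. Two bonds form that the left-hand side lacks, C7-C2 and C9-O8, and they close the ring. The double bonds drawn on the left are gone: C7-C6, C3-C9 and C2-O8 each drop to a single bond, and C6-C3 rises to a double bond. No pair of atoms bonded on the left-hand side is parted on the right-hand side. The one group that is changed stands on C7, itself an atom whose bonds change. In the hydrogen member C7 carries two hydrogen atoms on both sides of the reaction; in the cyano member it carries one hydrogen atom and the cyano group on both sides. On the left-hand side C7 is an end of the diene chain, bonded to C6; on the right-hand side it is a ring atom bonded to C6 and C2, so the cyano group stands next to C2 there.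

Either member's reaction energy is a difference between the separate, relaxed molecules of the two sides: right-hand side less left-hand side; reactants and products keep the structures optimised at B3LYP-D3(BJ)/def2-SVP, where their harmonic frequencies are computed as well; only the kind of energy changes; level and medium stay B3LYP-D3(BJ)/def2-SVP and the gas phase; a difference of 1.0 kcal/mol or less is too close to call; above that, the lower reaction energy is the more negative or less positive one; free energy is meant at 298.15 K, with each molecule as an ideal gas at 1 atm; two molecules end as one in both reactions: translation and rotation are given up for vibration, a loss of entropy that the free energy counts and the electronic energy does not.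

In electronic energy the hydrogen member shows a reaction energy of -25.9 kcal/mol, the cyano member one of -21.4 kcal/mol; the difference comes to 4.5 kcal/mol, and the lower value belongs to the hydrogen member.

The hydrogen member has a reaction energy of -7.0 kcal/mol in free energy, the cyano member one of -2.0 kcal/mol; the hydrogen member's reaction energy is the lower of the two, by 5.0 kcal/mol.

The cyano member's reaction energy less the hydrogen member's equals the energy of an exchange on paper, in which the cyano member's reaction runs forwards and the hydrogen member's backwards.

The shifts from electronic energy to free energy are +18.9 kcal/mol (the hydrogen member) and +19.4 kcal/mol (the cyano member); the difference reads +4.5 kcal/mol in electronic energy and +5.0 kcal/mol in free energy and so changes by 0.5 kcal/mol.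

For this class the count runs over 479 pairs, which draw on 470 reactions: one reaction energy shifts by 18.9 kcal/mol and a pair's difference by 0.3 kcal/mol (median sizes); in eight pairs out of ten the difference changes by 0.7 kcal/mol at most; of 337 pairs with a lower member in electronic energy, that member is still the lower in free energy in 317, the other one in none, and the call is too close in 20; this pair is part of that count.

If the pair is a new one of this class, carry the difference in electronic energy over unchanged; eight times out of ten the difference in free energy lies within 0.7 kcal/mol of that; the ranking is kept in 317 of 337 ranked pairs; the 0.3 kcal/mol of a difference compares with 18.9 kcal/mol for a reaction energy on its own: at least double; agreement between the two settings is counted; the accuracy of the harmonic treatment is a separate matter.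

Held against that rule, this pair's difference changes by 0.5 kcal/mol, within the rule's 0.7 kcal/mol; the ranking is the same both times: the hydrogen member lies lower in electronic energy and in free energy.

How often such an estimate holds was counted on some computed cases of the class; for further cases it may hold less often.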